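Both reactions start from a furan with one substituent and the same bromine-bearing aldehyde, `[CH2:1]=[C:9](Br)C=O`. The ethyl member uses `CC[c:4]1[cH:8][cH:7][cH:6]o1` and the chloro member uses `Cl[c:4]1[cH:8][cH:7][cH:6]o1`. In the furan, C4 and C6 flank the ring oxygen, and C7 and C8 complete the ring. In the aldehyde, C9 carries the bromine and the formyl group, and C1 is the methylene end. Two bonds form, C4-C1 and C6-C9, and C8-C7 rises to a double bond. C1-C9, C4-C8 and C6-C7 drop to single bonds. The one group that differs sits directly on C4, an atom that gains a bond: ethyl in one member, chlorine in the other.

From the structures one would expect the furan to supply the occupied frontier orbital and the aldehyde the empty one. The forecaster reasoned that density pushed into the furan ring should lower the barrier and that density pulled out should raise it. The ethyl group was thought to be a mild donor that would push the furan orbital energy up. The forecaster judged that chlorine would drain the ring by inductive pull and would leave it deactivated toward the electron-poor partner. The forecaster concluded that the ethyl member would have the lower barrier, and it guessed a size for the gap.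

The level is ωB97M-V/def2-TZVP//B3LYP-D3(BJ)/def2-SVP in the gas phase and the energies are given in electronic energy, unless something else is named; a barrier is counted from the separated molecules. The blind forecast that the ethyl member would have the lower barrier holds: the barrier in electronic energy above the separated molecules at ωB97M-V/def2-TZVP//B3LYP-D3(BJ)/def2-SVP in the gas phase for the ethyl member, 15.8 kcal/mol, is lower than that for the chloro member, 17.2 kcal/mol. On the size of the gap, the blind forecast of 2.0 kcal/mol for the gap by which the ethyl member would lie below the other, both barriers taken in electronic energy above the separated molecules at ωB97M-V/def2-TZVP//B3LYP-D3(BJ)/def2-SVP in the gas phase, came out 0.6 kcal/mol too large, which counts as a hit. In the calculation, the barrier in electronic energy above the separated molecules at ωB97M-V/def2-TZVP//B3LYP-D3(BJ)/def2-SVP in the gas phase of the chloro member lies 1.4 kcal/mol above that of the ethyl member.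

Now the transition states. The bond to ask about next is C4-C1, the new bond at the carbon that carries the group. Its partner is C6-C9, at the other end of the furan. The bond orders are of Wiberg's kind, in the IAO basis and the charges are IAO charges, at B3LYP-D3(BJ)/def2-SVP. C4-C1 is further along than C6-C9 at the transition state of the ethyl member, and at the transition state of the chloro member, C6-C9 is less advanced than C4-C1. Set side by side, the two members are about the same in the share of its change in bond order that C4-C1 has made, the share of its change in bond order that C6-C9 has made, the charge on C6, the charge on C1 and the charge on C9, all at the transition state.

Next, C4 itself, the carbon that carries the group. The charge on C4 at the transition state of the ethyl member, 0.21 e, is more positive than that at the transition state of the chloro member, 0.18 e. On position along the path, the transition state is central in both members.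

Then the end of the step. For the products, the reaction energy in electronic energy between the separate, relaxed molecules of the two sides at ωB97M-V/def2-TZVP//B3LYP-D3(BJ)/def2-SVP in the gas phase for the ethyl member, -14.5 kcal/mol, is higher than that for the chloro member, -16.1 kcal/mol. Last, for the level of the geometries, the barrier in electronic energy above the separated molecules at B3LYP-D3(BJ)/def2-SVP in the gas phase for the ethyl member, 10.6 kcal/mol, is lower than that for the chloro member, 11.8 kcal/mol.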